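`O=C1CC[N+:5](=[CH2:2])[N-:8]1.Clc1cccc(C[C:4]#[CH:7])c1`

Two bonds have to be made in this step, C2-C4 and N8-C7, so begin by finding those four atoms in the drawing: `O=C1CC[N+:5](=[CH2:2])[N-:8]1.Clc1cccc(C[C:4]#[CH:7])c1>>O=C1CC[N:5]2[CH2:2][C:4](Cc3cccc(Cl)c3)=[CH:7][N:8]12`. Where are they? C2 is the methylene carbon, doubly bonded to the positively charged ring nitrogen N5. N8 is the negatively charged ring nitrogen, bonded to N5 and to the carbonyl carbon. C4 and C7 are the two alkyne carbons: C7 carries the hydrogen, and C4 carries the benzyl group with its chlorine. What else changes in the drawing? C2-N5 drops to a single bond, and C4-C7 goes from a triple to a double bond.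

The step drawn here, read from left to right, is a 1,3-dipolar cycloaddition of an azomethine imine to an alkyne.

Now a question for you: how high is the barrier of this step? And when two people quote different numbers for one saddle point, what differs between them? Which kind of energy do they mean, and which level of theory?

We need a convention. Energies are given in electronic energy at ωB97M-V/def2-TZVP//B3LYP-D3(BJ)/def2-SVP in the gas phase and a barrier is counted from the separated molecules, unless something else is named. The calculation gives an 8.7 kcal/mol barrier at ωB97M-V/def2-TZVP//B3LYP-D3(BJ)/def2-SVP in the gas phase, in electronic energy, above the separated molecules.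

Let us walk through the kinds of energy, one at a time. With zero-point energy included, the same saddle point shows a 10.1 kcal/mol barrier at ωB97M-V/def2-TZVP//B3LYP-D3(BJ)/def2-SVP in the gas phase, in electronic energy with zero-point energy, above the separated molecules. What is enthalpy here? The enthalpy of activation is the difference in enthalpy between the saddle point and the separated molecules, with the thermal energy and the pressure-volume term brought in beside the zero-point energy. In those terms you have a 9.5 kcal/mol barrier at ωB97M-V/def2-TZVP//B3LYP-D3(BJ)/def2-SVP in the gas phase, in enthalpy, above the separated molecules. And free energy? The harmonic treatment brings a 24.6 kcal/mol barrier at ωB97M-V/def2-TZVP//B3LYP-D3(BJ)/def2-SVP in the gas phase, in free energy (harmonic, 1 atm), above the separated molecules. Take the other treatment of the low modes and you have a 24.8 kcal/mol barrier at ωB97M-V/def2-TZVP//B3LYP-D3(BJ)/def2-SVP in the gas phase, in free energy (low modes after Grimme, 1 atm), above the separated molecules. What does the standard state do? Change it and the harmonic treatment brings a 22.7 kcal/mol barrier at ωB97M-V/def2-TZVP//B3LYP-D3(BJ)/def2-SVP in the gas phase, in free energy (harmonic, 1 M), above the separated molecules. The other treatment of the low modes then brings a 22.9 kcal/mol barrier at ωB97M-V/def2-TZVP//B3LYP-D3(BJ)/def2-SVP in the gas phase, in free energy (low modes after Grimme, 1 M), above the separated molecules.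

Now hold the geometries fixed and change the level of theory. The barrier in electronic energy above the separated molecules in the gas phase, always with the saddle point and the minima on both sides as optimised at B3LYP-D3(BJ)/def2-SVP, comes to 4.2 kcal/mol at B3LYP-D3(BJ)/def2-SVP, 2.5 kcal/mol at PBE0-D3(BJ)/def2-SVP, 6.4 kcal/mol at PBE0-D3(BJ)/def2-TZVP and 8.7 kcal/mol at ωB97M-V/def2-TZVP. How does each compare with the geometry's own level? From B3LYP-D3(BJ)/def2-SVP to PBE0-D3(BJ)/def2-SVP//B3LYP-D3(BJ)/def2-SVP the barrier, counted from the separated molecules, falls by 1.7 kcal/mol; both barriers are in electronic energy in the gas phase. Next, from B3LYP-D3(BJ)/def2-SVP to PBE0-D3(BJ)/def2-TZVP//B3LYP-D3(BJ)/def2-SVP the barrier, counted from the separated molecules, rises by 2.2 kcal/mol; both barriers are in electronic energy in the gas phase.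

And where does the step lead? The path ends with a reaction energy of -49.9 kcal/mol at B3LYP-D3(BJ)/def2-SVP in the gas phase, in electronic energy, between the minima at the two ends of the path. The path also shows a reaction energy of -49.9 kcal/mol at ωB97M-V/def2-TZVP//B3LYP-D3(BJ)/def2-SVP in the gas phase, in electronic energy, between the minima at the two ends of the path.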